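Student: In `C=[C:9](C)[C:2](C)(N)[CH2:6][N:7](N)N>>C[C:2](N)=[CH2:6].C=[C:9](C)[N:7](N)N`, which bonds have to be made and broken, and where does the barrier of this step stand among steps of its kind?

Tutor: Start with the bonds themselves: N7-C9 has to be made, while C9-C2 and N7-C6 have to be broken. Sorted by what happens to the bonds, this step stands with steps that start from one molecule, from two public data sets, recomputed alike, in which likewise a carbon-nitrogen bond forms, a carbon-carbon bond breaks, a carbon-nitrogen bond breaks and a carbon-carbon single bond becomes a double bond. Of a structure only the changing bonds, and which of them have an atom in common, decide on membership; 10 non-hydrogen atoms is the largest member's size. Now look at the reactant, an open chain with branches and every atom drawn without formal charge. At its centre stands C2, a saturated carbon with four bonds to non-hydrogen atoms: one to a methyl group, one to an amino group, one to C9 and one to C6. C9 is an alkene carbon. It bears a methyl group and a double bond to a terminal methylene group, and its remaining bond runs to C2. C6 is a methylene group linking C2 to N7. N7 bears two amino groups, so three nitrogen atoms stand in a row with N7 in the middle. The reacting atoms lie along the chain C9, C2, C6, N7, and the drawn reactant has no bond between its two ends, C9 and N7. At the saddle point these four atoms form a ring of four atoms. One molecule gives two. C2-C6 rises to a double bond, and that bond is what is new in `[CH2:6]=[C:2](C)N`, where C2 is an alkene carbon bearing the amino group and C6 is a terminal methylene group. What is new in `C=[C:9](C)[N:7](N)N` is the nitrogen on the alkene carbon: C9 now bears N7 with its two amino groups.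

On geometries from B3LYP-D3(BJ)/def2-SVP throughout: electronic energies in the gas phase, with barriers from the minimum at the reactant end of the path. Between B3LYP/def2-SVP and B3LYP-D3(BJ)/def2-SVP this step's barrier moves by -2.7 kcal/mol: from 70.1 kcal/mol to 67.4 kcal/mol. For that change the class's median is -0.5 kcal/mol over 419 steps computed alike; eight of ten lie between -1.5 kcal/mol and +0.1 kcal/mol; this step lies under the lower end of that span. A small median move, -0.5 kcal/mol: the allowance is what to mind; for a next step computed alike expect the barrier at B3LYP-D3(BJ)/def2-SVP within 1.0 kcal/mol of its barrier at B3LYP/def2-SVP plus the class's median: it held in eight of ten or more of these steps. For this step the sum of 70.1 kcal/mol and the median is 69.6 kcal/mol; the barrier at B3LYP-D3(BJ)/def2-SVP is 67.4 kcal/mol, 2.2 kcal/mol away, outside the allowance; without the median the distance is 2.7 kcal/mol. This step is one of the 419 steps counted.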